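Student: How far along does each bond stand at the saddle point when `C[CH2:2][C:5](C)(C)[C:9]1(N)[CH2:1][O:7]1` gives `CCC(N)=C(C)C` and `C=O`, and how high is the barrier?

Tutor: Let us begin where somebody with nothing but the drawings began. The forecaster pictured C9 as a carbon that gives up both of its ring bonds and would be caught from within by the ethyl group next door. The forecaster reasoned that three sigma bonds are given up against a single new one, and it reasoned that the repayment would come from two new pi bonds. The forecaster thought that the lone pair of the amino group would ease the electron shortage growing at C9. The forecaster argued that the methyl groups on C5 would do a like service there as C2 departs. Even so, the forecaster judged that so many sigma bonds given up in one transition state should be costly, and it reasoned that the shift could only partly keep up with the ring opening. For the geometry, the forecaster expected a stretched C9-O7 bond next to a C9-C2 contact that should still be long. Breaking would then stand further than making, and from that balance the forecaster concluded that the transition state should be central.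

Now look at the drawings yourself. The labelled reaction is `C[CH2:2][C:5](C)(C)[C:9]1(N)[O:7][CH2:1]1>>C[CH2:2][C:9](N)=[C:5](C)C.[O:7]=[CH2:1]`. In the reactant C9 sits in a three-membered ring with O7 and C1, carries the amino group, and is bonded to the quaternary carbon C5, which holds two methyl groups and the ethyl group through C2. Between reactant and products C9-O7 breaks, C9-C1 breaks and C5-C2 breaks, while C9-C2 forms. In the products C9-C5 rises to a double bond, and C1-O7 rises to a double bond in the second fragment.

What does the saddle point look like? The calculation gives C9-C2 at 1.80 Å and C5-C2 at 2.05 Å and C9-C1 at 1.58 Å and C9-O7 at 2.29 Å at the transition state. To weigh the bonds we need a convention: charges are IAO charges and bond orders are Wiberg bond orders in the IAO basis, at B3LYP-D3(BJ)/def2-SVP on the data set's geometries. On the two ring bonds of C9: the bond order of C9-C1 at the transition state, 0.86, is larger than that of C9-O7, 0.15. In shares of change, C9-O7 has made 83% of its change in bond order at the transition state, and C9-C1 has made 12% of its change in bond order. The ethyl shift comes next: C9-C2 has made 58% of its change in bond order, and C5-C2 has made 62% of its change in bond order. On these two bonds of C2: C5-C2 and C9-C2 are about equally far along at the transition state. For the whole set, on average the four forming and breaking bonds stand at 54% of their change in bond order at the transition state. The calculation also gives a synchronicity of 0.74 at the transition state. The two bonds that become double in the drawings show a bond order of 1.17 for C9-C5 at the transition state and a bond order of 1.23 for C1-O7. As to where the electrons sit, the calculation finds O7 with a charge of -0.72 e and C5 with a charge of 0.20 e.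

Now the energies, with a word on convention: unless something else is named, an energy here is an electronic energy at B3LYP-D3/TZVP in the gas phase, and a barrier is counted from the reactant as the data set optimised it on its own. Bond orders and charges are ours, at B3LYP-D3(BJ)/def2-SVP on the geometries of the RGD1 data set; the energies are that set's own, at B3LYP-D3/TZVP; the set assigned the saddle point to this reaction with a trained classifier, and it reports no path followed from it at a DFT level. The calculation gives a barrier in electronic energy at B3LYP-D3/TZVP in the gas phase (above the reactant as the data set optimised it on its own) that comes to 69.8 kcal/mol. Between the two sides it gives a 4.9 kcal/mol reaction energy in electronic energy at B3LYP-D3/TZVP in the gas phase (between the molecules of the two sides, each as the data set optimised it on its own). For the way back it gives a reverse barrier in electronic energy at B3LYP-D3/TZVP in the gas phase (above the separate products, each as the data set optimised it on its own) that comes to 64.9 kcal/mol.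

That leaves the comparison, item by item. On the barrier: the blind forecast of 48.0 kcal/mol for the barrier in electronic energy at B3LYP-D3/TZVP in the gas phase (above the reactant as the data set optimised it on its own) lies 21.8 kcal/mol under the calculated value. On the new carbon-carbon bond: the blind forecast of 2.25 Å for C9-C2 at the transition state is 0.45 Å longer than the calculated value. On the ring bond to oxygen: the forecast of 2.05 Å for C9-O7 is 0.24 Å shorter than the calculated value. On the position of the saddle point: the blind forecast that the transition state would be central holds: the saddle point is central.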